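`CO[C:1]([CH:9]=[CH2:6])=[CH2:5].O=C1C=C(Cl)C(=O)[CH:4]=[CH:8]1`

I start with what is drawn. C1 carries the methoxy group, and C1 sits between C5 and C9. On the other partner, C4 and C8 each carry one hydrogen, and each sits next to a carbonyl carbon. The chlorine sits on the other double bond of that ring. I write the reaction out: `CO[C:1]([CH:9]=[CH2:6])=[CH2:5].O=C1C=C(Cl)C(=O)[CH:4]=[CH:8]1>>CO[C:1]1=[CH:9][CH2:6][C@@H:8]2C(=O)C=C(Cl)C(=O)[C@@H:4]2[CH2:5]1`.

As drawn, from left to right, this step is a Diels-Alder reaction.

Two bonds form, C6-C8 and C5-C4. C9-C1 rises to a double bond. C6-C9 drops to a single bond. C1-C5 drops to a single bond. C8-C4 drops to a single bond. At the transition state the reacting atoms form a ring of six atoms, and the approach is exo.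

What should the structures promise? The forecaster reasoned that the methoxy group would raise the highest occupied orbital of the diene. It reasoned that the two carbonyls and the chlorine would lower the lowest unoccupied orbital of the dienophile. From the structures one would expect a strongly matched pair. The forecaster reasoned that two pi bonds would become two sigma bonds, with a large driving force. It expected lost cross-conjugation in the ring to temper that slightly. The forecaster judged that the enol ether and the enone left in the product would keep that loss small.

I need a common footing before any energy: unless something else is named, an energy here is an electronic energy at ωB97M-V/def2-TZVP on geometries from B3LYP-D3(BJ)/def2-SVP in the gas phase, and a barrier is counted from the separated molecules. The calculation gives a 16.6 kcal/mol barrier in electronic energy above the separated molecules at ωB97M-V/def2-TZVP//B3LYP-D3(BJ)/def2-SVP in the gas phase. The blind forecast of 14.0 kcal/mol for the barrier in electronic energy above the separated molecules at ωB97M-V/def2-TZVP//B3LYP-D3(BJ)/def2-SVP in the gas phase was 2.6 kcal/mol too low.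

Now I move the zero to the minimum at the reactant end. That same saddle point then stands at a 22.5 kcal/mol barrier in electronic energy above the complex of the two partners at ωB97M-V/def2-TZVP//B3LYP-D3(BJ)/def2-SVP in the gas phase. Now the two zeros side by side: counted from the complex of the two partners the barrier in electronic energy at B3LYP-D3(BJ)/def2-SVP in the gas phase is 8.7 kcal/mol higher than counted from the separated molecules. Keep basis-set superposition in mind: with a double-zeta basis, partners that sit close use each other's basis functions, so the complex and the saddle point both come out a few kcal/mol too low relative to the separated molecules.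

Next I keep the structures and swap the method. With the saddle point and the minima on both sides kept as optimised at B3LYP-D3(BJ)/def2-SVP, the barrier in electronic energy above the separated molecules in the gas phase comes to 9.6 kcal/mol at B3LYP-D3(BJ)/def2-SVP, 12.7 kcal/mol at B3LYP-D3(BJ)/def2-TZVP, 7.4 kcal/mol at PBE0-D3(BJ)/def2-SVP, 17.2 kcal/mol at ωB97X-D/def2-TZVP and 16.6 kcal/mol at ωB97M-V/def2-TZVP. I take the shifts one at a time. In electronic energy in the gas phase, the change from B3LYP-D3(BJ)/def2-SVP to B3LYP-D3(BJ)/def2-TZVP//B3LYP-D3(BJ)/def2-SVP raises the barrier, counted from the separated molecules, by 3.1 kcal/mol. Next, in electronic energy in the gas phase, the change from B3LYP-D3(BJ)/def2-SVP to PBE0-D3(BJ)/def2-SVP//B3LYP-D3(BJ)/def2-SVP lowers the barrier, counted from the separated molecules, by 2.2 kcal/mol. Then, in electronic energy in the gas phase, the change from B3LYP-D3(BJ)/def2-SVP to ωB97X-D/def2-TZVP//B3LYP-D3(BJ)/def2-SVP raises the barrier, counted from the separated molecules, by 7.6 kcal/mol.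

The continuum solvents come last. Going from the gas phase to the SMD (solvation model based on density) continuum model of acetonitrile at B3LYP-D3(BJ)/def2-SVP, in electronic energy, moves the barrier, counted from the separated molecules, by 1.0 kcal/mol, which counts as about the same. Next, going from the gas phase to a conductor-like polarizable continuum model of toluene at B3LYP-D3(BJ)/def2-SVP, in electronic energy, moves the barrier, counted from the separated molecules, by 0.5 kcal/mol, which counts as about the same. Then, going from the gas phase to the SMD (solvation model based on density) continuum model of toluene at B3LYP-D3(BJ)/def2-SVP, in electronic energy, moves the barrier, counted from the separated molecules, by 0.0 kcal/mol, which counts as about the same.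

Where does the step lead? I note a reaction energy in electronic energy between the minima at the two ends of the path at B3LYP-D3(BJ)/def2-SVP in the gas phase that comes to -30.4 kcal/mol. I also note a reaction energy in electronic energy between the minima at the two ends of the path at ωB97M-V/def2-TZVP//B3LYP-D3(BJ)/def2-SVP in the gas phase that comes to -34.6 kcal/mol. The step carries a reaction energy in electronic energy between the separate, relaxed molecules of the two sides at ωB97M-V/def2-TZVP//B3LYP-D3(BJ)/def2-SVP in the gas phase that comes to -45.6 kcal/mol. The blind forecast of -31.0 kcal/mol for the reaction energy in electronic energy between the separate, relaxed molecules of the two sides at ωB97M-V/def2-TZVP//B3LYP-D3(BJ)/def2-SVP in the gas phase was 14.6 kcal/mol too high.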